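Let us put on the board what the forecaster can see, and what not. It sees the two reactants, `C[CH:6](C)[OH:4]` and `O[C:3]#[N:1]`, and the single product, `C[CH:6](C)[N:1]=[C:3](O)[OH:4]`. It is told which bonds change, and at which level and in which medium the numbers are wanted. It sees no number of the calculation.

We read the drawings ourselves before anything else. In the reactants C6 carries two methyl groups and the hydroxyl oxygen O4, and C3 carries a hydroxyl group and is triply bonded to N1. In the product C6 sits on N1, and O4 sits on C3. So C6-N1 forms, O4-C3 forms, and C6-O4 breaks. The four reacting atoms C6, O4, C3 and N1 make a ring of four atoms at the transition state.

Now the forecaster's reasoning. The forecaster pictured a single four-centre event in which the migrating carbon would have poor overlap with both oxygen and nitrogen. It reasoned that the carbon-oxygen bond of the alcohol is strong and would be given up with scant compensation from the new carbon-nitrogen bond. It thought that the cyano carbon would be a weak electrophile toward a neutral alcohol oxygen with no acid or base to help. From these points it expected a costly climb. The forecaster argued that the two methyl groups would stabilise positive charge on the migrating carbon, so that both of its changing bonds should be long and of like extent. The forecaster judged that the product would lie close to the reactants in energy, so that nothing should pull the saddle point toward either side. It therefore expected a central transition state.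

Next we set the saddle point beside the drawings. The geometry there shows 2.57 Å for C6-N1 and 1.57 Å for O4-C3 and 2.14 Å for C6-O4 at the transition state. Before we talk about bond orders we fix the terms: by bond order is meant the Wiberg bond order in the IAO basis, by charge the IAO charge, at B3LYP-D3(BJ)/def2-SVP on the data set's geometries. On the two bonds of the migrating carbon: C6-N1 has made 24% of its change in bond order at the transition state, and C6-O4 has made 67% of its change in bond order. For the oxygen-to-carbon contact, O4-C3 has made 64% of its change in bond order. Over the set, the three forming and breaking bonds have made 52% of their change in bond order on average. The calculation also gives C6 with a charge of 0.16 e.

Now we need energies, and with them a convention: the level is B3LYP-D3/TZVP in the gas phase and the energies are given in electronic energy, unless something else is named; a barrier is counted from the separate reactants, each as the data set optimised it on its own. The RGD1 data set reports no path followed from this saddle point at a DFT level; it assigned the saddle point to this reaction with a trained classifier; the energies, at B3LYP-D3/TZVP, are the set's own, and the bond orders and charges are ours, at B3LYP-D3(BJ)/def2-SVP on the set's geometries. For the forward direction the calculation gives a barrier of 65.7 kcal/mol in electronic energy at B3LYP-D3/TZVP in the gas phase (above the separate reactants, each as the data set optimised it on its own). Between the two sides it gives a reaction energy of -30.9 kcal/mol in electronic energy at B3LYP-D3/TZVP in the gas phase (between the molecules of the two sides, each as the data set optimised it on its own). At this level the calculation thus puts the product lower, relative to the separate reactants, than the forecaster expected. For the way back it gives a 96.6 kcal/mol reverse barrier in electronic energy at B3LYP-D3/TZVP in the gas phase (above the product as the data set optimised it on its own).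

We go through the verdicts item by item. On the height: the blind forecast of 52.0 kcal/mol for the barrier in electronic energy at B3LYP-D3/TZVP in the gas phase (above the separate reactants, each as the data set optimised it on its own) came out 13.7 kcal/mol too low. On the new bond of the migrating carbon: the blind forecast of 2.05 Å for C6-N1 at the transition state came out 0.52 Å too short. On the bond that it gives up: the forecast of 1.95 Å for C6-O4 came out 0.19 Å too short. On the position of the saddle point: the blind forecast that the transition state would be central holds: this is a central transition state.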